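The bonds of this step change in a ring of six reacting atoms at the saddle point: `CC(C)([C:6](N)=[O:5])[CH:7]([OH:1])[CH3:9]>>CC(C)([C:6](N)([OH:5])[CH3:9])[CH:7]=[O:1]`. A carbon-carbon bond forms, a hydrogen-oxygen bond forms, a carbon-carbon bond breaks, a hydrogen-oxygen bond breaks, a carbon-oxygen single bond becomes a double bond and a carbon-oxygen double bond becomes a single bond: this step and the other members of its class, steps that start from one molecule, taken from two public data sets and computed anew, share this pattern of bonds. The sorting looks at the changing bonds and at which of them share an atom, at nothing beyond in the molecule; the members hold up to 10 non-hydrogen atoms.

What is the starting molecule? It is a primary amide that also carries a secondary alcohol. C6 is the amide carbon: it bears O5 through a double bond, an amino group and a quaternary carbon. That quaternary carbon holds two methyl groups, and its fourth bond runs to C7. C7 is the alcohol carbon, and it bears O1, one hydrogen and the methyl carbon C9. O1 bears H1.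

Which atoms make up the ring at the saddle point? Going round, they are O1, C7, C9, C6, O5 and H1, and H1 links O5 back to O1. The quaternary carbon lies outside the ring.

Which bonds change between these atoms? C7-C9 breaks and C9-C6 forms: the methyl carbon C9 changes partner, from C7 to C6. O1-H1 breaks and O5-H1 forms: H1 changes partner, from O1 to O5. C7-O1 rises to a double bond, and C6-O5 drops to a single bond.

What is new in the product? C7 is now an aldehyde carbon, with O1 as its carbonyl oxygen. C6 now bears a hydroxyl group, O5 with the former H1, and the methyl carbon C9 along with its amino group.

Both barriers count from the minimum at the reactant end of the path, at B3LYP-D3(BJ)/def2-SVP, with geometries and harmonic frequencies of that level, as an ideal gas at 298.15 K and 1 atm; in this class one molecule passes through the saddle point. To reach a free energy of activation the electronic barrier is corrected for zero-point energy, for thermal enthalpy and, through minus the temperature times its change, for entropy. The electronic barrier of this step, 71.3 kcal/mol, becomes 68.4 kcal/mol in free energy: the correction amounts to -2.9 kcal/mol. In the 162 steps counted for this class the median correction is -2.6 kcal/mol, four in five from -4.0 kcal/mol to -1.5 kcal/mol; this step's correction lies inside that range. A margin of 1.4 kcal/mol around the electronic barrier less 2.6 kcal/mol took in at least four in five of these steps: keep it for a further step. Here: 68.7 kcal/mol with the median correction, 68.4 kcal/mol by the calculation: 0.3 kcal/mol apart, inside the margin.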